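The ring of atoms in which the bonds change has six members, and the reaction as drawn labels each of them: `Clc1ccc([C:4]#[C:7][CH2:5][B:1]2OCCO2)cc1.[CH2:2]=[O:3]>>Clc1ccc([C:4](=[C:7]=[CH2:5])[CH2:2][O:3][B:1]2OCCO2)cc1`.

As drawn, from left to right, this step is a propargylboration of an aldehyde, in which the far end of the triple bond takes the carbonyl carbon over a ring of six.

Which molecules stand on the left? One is a propargyl boronic ester of ethylene glycol: C4 and C7 share the triple bond, and the methylene carbon C5 links C7 to the boron atom B1. The other is formaldehyde, with a double bond between C2 and O3.

What stands on the right? One molecule, which is an allene and a borate ester at once. The three carbons C4, C7 and C5 form the allene, with C5 as its methylene end. A chain runs from C4 through C2 and O3 to B1, and the boron atom now carries three oxygens and no carbon.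

Which bonds are new, and which is gone? C4-C2 forms, joining the carbonyl carbon to the far end of the alkyne. B1-O3 forms, joining the boron atom to the carbonyl oxygen. C5-B1 breaks.

What becomes of the remaining bonds of the ring? C7-C5 rises to a double bond. C4-C7, triple on the left, is double on the right. O3-C2 drops to a single bond.

What sits at the reacting atoms? C4 bears a para-chlorophenyl group, and C2 and C5 each bear two hydrogens. B1 belongs to a five-membered dioxaborolane ring, closed through the two oxygens of the glycol unit.

The class is one in which two molecules become one; the geometries, the harmonic frequencies and the energies all come from one level, B3LYP-D3(BJ)/def2-SVP in the gas phase; both reaction energies are differences between the separate, relaxed molecules of the two sides, product side less reactant side; each species counts as an ideal gas at 1 atm, 298.15 K; what is called the entropy term is minus the temperature times the change of entropy: plus where entropy is lost, minus where it is gained.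

In electronic energy the reaction energy is -48.5 kcal/mol, in free energy -31.3 kcal/mol: this step's correction comes to +17.2 kcal/mol.

+14.2 kcal/mol is the entropy term by itself: two freely moving molecules have become one, which trades translation and rotation for vibration; zero-point energy and thermal enthalpy make up the other +3.0 kcal/mol of the correction.

Class aside, over 30,148 computed steps in which two molecules become one, none larger than 28 non-hydrogen atoms, +18.1 kcal/mol is the median correction, and from +16.0 kcal/mol to +19.8 kcal/mol lie four in five; for a step whose class is not counted, that gives the rule by the count of molecules: electronic reaction energy plus 18.1 kcal/mol, margin 2.1 kcal/mol. That count is mostly of cycloadditions, though, and a whole class of any kind can lie outside its margin, often at about 15 kcal/mol.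

In this class by itself 48 steps are counted: a median correction of +16.4 kcal/mol, with four in five from +14.9 kcal/mol to +17.6 kcal/mol; this step lies inside that range.

Knowing the class sharpens the estimate: add 16.4 kcal/mol to the electronic reaction energy of a further step to reach the one in free energy, margin 1.5 kcal/mol, and at least four in five of the counted corrections lie that near the median; it is the correction's spread that the margin measures: how accurate the reaction energy is at this level is another matter.

For this step the count of molecules alone leads to -30.4 kcal/mol, the calculation to -31.3 kcal/mol: a gap of 0.9 kcal/mol, inside the count's margin of 2.1 kcal/mol.

The class's rule, worked likewise: -48.5 kcal/mol plus 16.4 kcal/mol gives -32.1 kcal/mol, and that lies 0.8 kcal/mol from the computed -31.3 kcal/mol, inside the class's margin of 1.5 kcal/mol; of the two the class's rule lands nearer.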